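The diene `CC[C:4]([CH:7]=[CH2:8])=[CH2:6]` carries an ethyl group on the inner carbon C4, whose neighbours are the methylene end C6 and the inner carbon C7; C7 is bonded in turn to the second methylene end, C8. The aldehyde `FC(F)[CH:9]=[O:1]` has a difluoromethyl group on the carbonyl carbon C9, and C9 is doubly bonded to O1. Two regiochemistries are open to this pair of molecules. The para paths join C8 to C9 and C6 to O1, giving `CC[C:4]1=[CH:7][CH2:8][C@@H:9](C(F)F)[O:1][CH2:6]1`; the meta paths join C6 to C9 and C8 to O1, giving `CC[C:4]1=[CH:7][CH2:8][O:1][C@H:9](C(F)F)[CH2:6]1`. Each product contains a six-membered ring with one oxygen atom. In both regiochemistries, C9-O1 drops to a single bond, C4-C6 and C7-C8 drop to single bonds, and C4-C7 rises to a double bond. Each regiochemistry has an endo path and an exo path, which change the same bonds.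

The forecaster reasoned that C9 would be the electrophilic end of the carbonyl group and that O1 would be its nucleophilic end. It reasoned that the ethyl group on C4 would give C6 the largest share of the diene's donor character. A transition state forming C6-C9 ahead of C8-O1 would place positive charge at C4 next to the ethyl group and negative charge on O1. The para pairing would bond C9 to the less activated end C8 and place the positive charge at C7. The forecaster expected that both meta paths would lie below both para paths. The forecaster thought that the polarized carbon-fluorine bonds of the difluoromethyl group would attract the diene in the endo arrangement. It expected that in each regiochemistry the endo path would lie slightly below the exo path. The endo and exo gap should be much smaller than the regiochemical gap.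

What follows is electronic energy at ωB97M-V/def2-TZVP on geometries from B3LYP-D3(BJ)/def2-SVP in the gas phase, with each barrier counted from the separated molecules, wherever nothing else is named. The blind forecast that the barriers would rise in the order the endo meta path, the exo meta path, the endo para path and the exo para path holds as far as the calculation tells them apart: in rising order of the barrier in electronic energy above the separated molecules at ωB97M-V/def2-TZVP//B3LYP-D3(BJ)/def2-SVP in the gas phase: the endo meta path, 17.5 kcal/mol, and the exo meta path, 18.4 kcal/mol, about the same; the endo para path, 19.8 kcal/mol, and the exo para path, 20.1 kcal/mol, about the same.

The saddle points come next. By bond order is meant the Wiberg bond order in the IAO basis, at B3LYP-D3(BJ)/def2-SVP. Starting with the endo member of the para pair, the geometry has 2.03 Å for C8-C9 and 2.10 Å for C6-O1 at the transition state of the endo para path. C8-C9 has covered 46% of the way to its product bond order, and C6-O1 has covered 32% of the way to its product bond order. Its exo partner shows 2.07 Å for C8-C9 and 2.08 Å for C6-O1 at the transition state of the exo para path. C8-C9 has covered 45% of the way to its product bond order, and C6-O1 has covered 33% of the way to its product bond order.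

The meta pair has the other two bonds to form, C6-C9 and C8-O1. The exo meta structure has 2.05 Å for C6-C9 and 2.13 Å for C8-O1 at the transition state of the exo meta path. C6-C9 has covered 46% of the way to its product bond order, and C8-O1 has covered 31% of the way to its product bond order. The endo meta structure has 2.01 Å for C6-C9 and 2.15 Å for C8-O1 at the transition state of the endo meta path. C6-C9 has covered 47% of the way to its product bond order, and C8-O1 has covered 29% of the way to its product bond order.

The four barriers show a range of 2.6 kcal/mol between the lowest and the highest value of the barrier in electronic energy above the separated molecules at ωB97M-V/def2-TZVP//B3LYP-D3(BJ)/def2-SVP in the gas phase in the series. Between the endo members of the two regiochemistries, the barrier in electronic energy above the separated molecules at ωB97M-V/def2-TZVP//B3LYP-D3(BJ)/def2-SVP in the gas phase of the endo meta path lies 2.3 kcal/mol below that of the endo para path. For the meta pair, the barrier in electronic energy above the separated molecules at ωB97M-V/def2-TZVP//B3LYP-D3(BJ)/def2-SVP in the gas phase of the exo meta path and that of the endo meta path lie 0.9 kcal/mol apart, which counts as about the same. The endo meta path and the exo meta path lie too close to name a winner.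

The two new bonds of each meta structure can also be set against each other. At the transition state of the endo meta path, C8-O1 is less advanced than C6-C9. Likewise, at the transition state of the exo meta path, C8-O1 is less advanced than C6-C9. The transition state is early in all four paths.

Last come the two products. In rising order of the reaction energy in electronic energy between the separate, relaxed molecules of the two sides at ωB97M-V/def2-TZVP//B3LYP-D3(BJ)/def2-SVP in the gas phase: the endo meta path, -34.8 kcal/mol, and the exo meta path, -34.8 kcal/mol, and the endo para path, -34.4 kcal/mol, and the exo para path, -34.4 kcal/mol, about the same.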